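Both members share one skeleton, read off `C[C:9](=[N:2]/N)/[C:4](C)=[CH:5]/N` and `C[C:9](=[N:2]/N)/[C:4](C)=[CH:5]/O`. C9 bears a methyl group and is doubly bonded to N2, which carries an amino group of its own. C4 bears the second methyl group and is doubly bonded to C5. The one position that varies is C5, which holds an amino group in the amino member and a hydroxy group in the hydroxy member. The step is a ring closure, `C[C:9](=[N:2]/N)/[C:4](C)=[CH:5]/N>>C[C:9]1=[C:4](C)[CH:5](N)[N:2]1N` for the amino member. C5-N2 forms and the four reacting atoms make a four-membered ring. C4-C5 drops to a single bond, C9-C4 rises to a double bond, and C9-N2 drops to a single bond. The varied group thus sits directly on an atom that receives the new bond.

From the structures, the forecaster reasoned that the amino group would feed electron density into the open conjugated chain more strongly than the hydroxy group. It reasoned that this stabilisation would vanish once C5 is saturated, so that the amino member should pay more on the way to the ring. The forecaster also argued that a strong donor would leave C5 less willing to accept the lone pair of N2. Both arguments led it to expect an easier closure for the hydroxy member, and the gap was expected to be a matter of substituent tuning only.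

A word on conventions comes before the energies: what follows is electronic energy at ωB97M-V/def2-TZVP on geometries from B3LYP-D3(BJ)/def2-SVP in the gas phase wherever nothing else is named, with each barrier counted from the minimum at the reactant end of the path. For the pair, the calculation gives that the barrier in electronic energy above the minimum at the reactant end of the path at ωB97M-V/def2-TZVP//B3LYP-D3(BJ)/def2-SVP in the gas phase of the hydroxy member lies 2.7 kcal/mol above that of the amino member. On the order of the two barriers: the blind forecast that the hydroxy member would have the lower barrier does not hold: the barrier in electronic energy above the minimum at the reactant end of the path at ωB97M-V/def2-TZVP//B3LYP-D3(BJ)/def2-SVP in the gas phase for the hydroxy member, 54.5 kcal/mol, is higher than that for the amino member, 51.8 kcal/mol. On the size of the difference: the blind forecast of 3.0 kcal/mol for the gap by which the hydroxy member would lie below the other, both barriers taken in electronic energy above the minimum at the reactant end of the path at ωB97M-V/def2-TZVP//B3LYP-D3(BJ)/def2-SVP in the gas phase, came out 5.7 kcal/mol too large.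

The new bond at C5 is the place to look at the saddle point. According to the calculation, C5-N2 at the transition state of the amino member, 2.17 Å, is longer than that bond at the transition state of the hydroxy member, 2.13 Å. As for the position along the path, the transition state is central in both members. The end of the step remains, and there the calculation finds that the reaction energy in electronic energy between the minima at the two ends of the path at ωB97M-V/def2-TZVP//B3LYP-D3(BJ)/def2-SVP in the gas phase for the hydroxy member, 15.1 kcal/mol, is lower than that for the amino member, 18.0 kcal/mol.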